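In `COC/[C:4]([CH-:2][N+:6]#[C:7]C)=[N:8]\C>>COC[c:4]1[cH:2][n:6][c:7](C)[n:8]1C` the bond to be made is C7-N8, and no bond is to be broken outright; C2-C4, C7-N6 and C4-N8 change their order. The step drawn here, read from left to right, is a ring closure of a C-imidoyl nitrile ylide to an imidazole.

The reactant is an open chain that runs through C7, N6, C2, C4 and N8, with the two atoms of the new bond at its ends. C7 carries a methyl group and is joined to N6 by a triple bond. N6 bears a formal positive charge and is bonded to C2. C2 carries one hydrogen and a formal negative charge, and it is bonded to C4. C4 bears the methoxymethyl group and is joined by a double bond to N8. N8 carries the second methyl group. The two formal charges cancel, and the molecule is neutral overall.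

C7-N8 closes the chain on itself. C7-N6 drops to a double bond in the alternating drawing of the product, C4-N8 drops to a single bond, and C2-C4 gains double-bond character. Reactant and product are isomers: every atom of the chain is kept, and the hydrogen stays on C2.

The product `COC[c:4]1[cH:2][n:6][c:7](C)[n:8]1C` is a neutral imidazole, a five-membered ring with the formal charges gone. N8 now bears C4, C7 and its methyl group, and C7 now bears N6, N8 and its methyl group.

Barriers from the reactant at its lowest located minimum, in electronic energy, in the gas phase, on geometries optimised at B3LYP-D3(BJ)/def2-SVP. 2.5 kcal/mol at M06-2X/def2-TZVP, 1.1 kcal/mol at ωB97M-V/def2-TZVP: this step's barrier moves by -1.4 kcal/mol between the two. That move has a median of -1.4 kcal/mol in its class (40 steps computed alike) and runs from -1.9 kcal/mol to +1.0 kcal/mol in eight of ten: this step lies inside that span. A next step of this class computed alike: its barrier at M06-2X/def2-TZVP plus the class's median, give or take 2.4 kcal/mol, is what to expect at ωB97M-V/def2-TZVP: it held in eight of ten or more of these steps. For this step too the sum came within the allowance: 1.1 kcal/mol, 0.0 kcal/mol from its barrier at ωB97M-V/def2-TZVP; with nothing added the two barriers lie 1.4 kcal/mol apart; this step is itself among the 40 steps counted.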